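`C[N:8]=[N+:7]=[N-:9].COC(=O)[C:5](CO)=[CH2:4]`

Student: When methyl azide adds to this acrylate, what happens to the bonds on the way to the ring, and how high is the hill?

Two bonds have to be made. N8-C5 forms, and N9-C4 forms. No bond is broken outright. Let us see who these atoms are. The azide is `C[N:8]=[N+:7]=[N-:9]`: N8 carries the methyl group, N7 is the central nitrogen with the formal positive charge, and N9 is the terminal nitrogen with the formal negative charge. The alkene is `COC(=O)[C:5](CO)=[CH2:4]`: C4 is the methylene end, and C5 carries both the ester group and the hydroxymethyl group. In the drawn product `COC(=O)[C@@:5]1(CO)[N:8](C)[N:7]=[N:9][CH2:4]1` the atoms N8, N7, N9, C4 and C5 make up a ring of five. There C5-C4 drops to a single bond, and N8-N7 drops to a single bond as well. C5 now has four different neighbours and is a stereocentre.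

That leaves several things open which the drawings do not tell us. Where do the atoms stand at the reactant end of the path, and what is the energy there? Where along the path does the transition state lie? At which place does each of the two new bonds reach the midpoint of its change? How high is the barrier? And what does the ring look like at the product end?

Two conventions come in here, each said once. For energies, barriers are counted from the complex of the two partners; unless something else is named they are given in electronic energy, in the gas phase, at B3LYP-D3(BJ)/def2-SVP. For the bonds, by bond order is meant the Wiberg bond order in the IAO basis.

Start at the reactant end and look at the two gaps that have to close, from N8 to C5 and from N9 to C4. According to the calculation, 1% into the stretch of the path in which the bonds change, the electronic energy at B3LYP-D3(BJ)/def2-SVP in the gas phase stands at 8.4 kcal/mol above the complex of the two partners; N8-C5 is 2.58 Å long (bond order 0.04), N9-C4 is 2.57 Å long (0.06).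

Next, look for the top of the hill. On the computed path, the transition state comes at 46% of the stretch of the path in which the bonds change. As a verdict on its position, judged by how far the bond changes have come, the transition state is early. The reacting atoms form a ring of five atoms there, with the ester carbonyl group in the s-trans arrangement relative to the reacting double bond beside it. As for the shape of the whole route, the path has a single stage.

Now the two new bonds, each taken by itself. For the bond at the substituted carbon, N8-C5 reaches half of its change at 63% of the stretch of the path in which the bonds change. For the bond at the methylene end, N9-C4 reaches half of its change at 51% of that stretch.

How high is the top? The path itself has a barrier in electronic energy above the complex of the two partners at B3LYP-D3(BJ)/def2-SVP in the gas phase that comes to 18.9 kcal/mol. A second energy evaluation on the same geometries yields a barrier in electronic energy above the complex of the two partners at ωB97M-V/def2-TZVP//B3LYP-D3(BJ)/def2-SVP in the gas phase that comes to 22.7 kcal/mol.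

Finally, go to the product end and look once again at the same two distances and at the energy. There, 96% into the stretch of the path in which the bonds change, the electronic energy at B3LYP-D3(BJ)/def2-SVP in the gas phase stands at 8.5 kcal/mol below the complex of the two partners; N8-C5 is 1.64 Å long (bond order 0.84), N9-C4 is 1.51 Å long (0.97).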